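I look at the drawing before anything else: `c1ccc(S/[CH:8]=[CH:7]/[CH:9]=[CH2:1])cc1.CC(=O)[C:5]#[CH:2]>>CC(=O)[C:5]1=[CH:2][C@@H:8](Sc2ccccc2)[CH:7]=[CH:9][CH2:1]1`. C8 is a diene end and carries a sulfur atom with a phenyl ring on it. C1 is the other diene end, a bare methylene. C7 and C9 sit between them, each with one hydrogen. C5 is an alkyne carbon and carries the acetyl group. C2 is the terminal alkyne carbon and carries a hydrogen. Two bonds form, C1-C5 and C8-C2, and a ring of six atoms closes. In the product C9-C7 rises to a double bond. C1-C9 drops to a single bond, and so does C7-C8. The triple bond C5-C2 ends as a double bond, and the ketone sits on it.

The step drawn here, read from left to right, is a Diels-Alder reaction with an alkyne as the dienophile.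

Turning an acyl group about its bond to the alkyne carbon can give more than one saddle point, and only one of them is given here, so its barrier is not shown to be the lowest; in a check of twelve reactions of ester and ketone alkynes (b3lyp-d3bj with def2-svp, three starts each, one group turned) two or three were found, the next about as high as the lowest on ten.

Before any energy, I set down how a forecaster reasoned from these structures alone. The forecaster reasoned that sulfur on C8 should push electron density into the diene. The forecaster reasoned that the acetyl group should make C2 the electrophilic end of the triple bond. It expected this pairing to bring the barrier below that of an unactivated diene and alkyne. Two costs should work against that pairing. The diene would have to twist out of its extended shape, and the alkyne would have to bend. The forecaster judged that the balance of these effects should give a moderate climb. The forecaster reasoned that a triple bond and two double bonds would become two double bonds and two new single bonds. It expected the conjugation of a new double bond with the ketone to help as well. It concluded that the step should be exothermic.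

Now I ask how high the step stands. The level is ωB97M-V/def2-TZVP//B3LYP-D3(BJ)/def2-SVP in the gas phase, the energies are given in electronic energy and a barrier is counted from the separated molecules, unless something else is named. The calculation places the saddle point at an 18.1 kcal/mol barrier above the separated molecules, in electronic energy at ωB97M-V/def2-TZVP//B3LYP-D3(BJ)/def2-SVP in the gas phase. The blind forecast of 18.0 kcal/mol for the barrier in electronic energy above the separated molecules at ωB97M-V/def2-TZVP//B3LYP-D3(BJ)/def2-SVP in the gas phase proved 0.1 kcal/mol too low, which counts as a hit.

I move on through the kinds of energy. Zero-point energy comes in now, and I write down a 19.3 kcal/mol barrier above the separated molecules, in electronic energy with zero-point energy at ωB97M-V/def2-TZVP//B3LYP-D3(BJ)/def2-SVP in the gas phase. For enthalpy I have an 18.7 kcal/mol barrier above the separated molecules, in enthalpy at ωB97M-V/def2-TZVP//B3LYP-D3(BJ)/def2-SVP in the gas phase. Free energy is the next kind, and here the saddle point stands at a 32.4 kcal/mol barrier above the separated molecules, in free energy (harmonic, 1 atm) at ωB97M-V/def2-TZVP//B3LYP-D3(BJ)/def2-SVP in the gas phase. Then come the soft vibrations. Grimme's treatment gives each vibration an entropy between that of a harmonic oscillator and that of a free rotor, the softer the vibration the closer to the rotor, while zero-point energy and enthalpy stay harmonic. With that treatment I reach a 33.3 kcal/mol barrier above the separated molecules, in free energy (low modes after Grimme, 1 atm) at ωB97M-V/def2-TZVP//B3LYP-D3(BJ)/def2-SVP in the gas phase. The standard state is the last thing to change, and the harmonic treatment gives a 30.5 kcal/mol barrier above the separated molecules, in free energy (harmonic, 1 M) at ωB97M-V/def2-TZVP//B3LYP-D3(BJ)/def2-SVP in the gas phase. Grimme's treatment on that footing gives a 31.4 kcal/mol barrier above the separated molecules, in free energy (low modes after Grimme, 1 M) at ωB97M-V/def2-TZVP//B3LYP-D3(BJ)/def2-SVP in the gas phase.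

Where does the step lead? The path has a -65.8 kcal/mol reaction energy between the minima at the two ends of the path, in electronic energy at ωB97M-V/def2-TZVP//B3LYP-D3(BJ)/def2-SVP in the gas phase. It also has a -67.9 kcal/mol reaction energy between the minima at the two ends of the path, in electronic energy at B3LYP-D3(BJ)/def2-SVP in the gas phase. The step shows a -69.9 kcal/mol reaction energy between the separate, relaxed molecules of the two sides, in electronic energy at ωB97M-V/def2-TZVP//B3LYP-D3(BJ)/def2-SVP in the gas phase. The blind forecast of -55.0 kcal/mol for the reaction energy in electronic energy between the separate, relaxed molecules of the two sides at ωB97M-V/def2-TZVP//B3LYP-D3(BJ)/def2-SVP in the gas phase proved 14.9 kcal/mol too high.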